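What does it cost to close the new ring in this molecule? Let us put the step on the board: `O(C[C@@H]1[C@H]([C@H](O)[C@@H](O)[C@H](Oc2[c:1]c(OC[CH:5]=[CH2:4])c(c(OC)c2)OC)O1)O)[C@@H]1O[C@@H](C)[C@@H]([C@H]([C@@H]1O)O)O>>C([C@@H]1[C@H]([C@@H]([C@@H](O)[C@H](Oc2cc(c(c3[c:1]2[CH2:4][CH:5]CO3)OC)OC)O1)O)O)O[C@H]1[C@H]([C@H](O)[C@H]([C@H](C)O1)O)O`. In kind, the step is a closure of a six-membered ring by an aryl radical on an allyl group.

We begin with the reactant. C1 is the aromatic carbon that carries the unpaired electron and bears no substituent. Its two ring neighbours both carry oxygen: on one side the oxygen that holds the sugar unit, on the other the oxygen of the allyl ether. One ring hydrogen and two methoxy groups fill the other three positions. The allyl group ends in the methylene carbon C4, joined to C5 by a double bond.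

Comparing the two drawings, we see that C4-C1 forms and C4-C5 falls to a single bond. In the product the unpaired electron sits on C5, and the sugar unit is drawn unchanged.

Two questions follow for the transition state. How close are C4 and C1 there? And how far has the double bond stretched? The double bond we draw on the left shows C4-C5 at 1.32 Å at the start of the path. The calculation gives a C4-C1 separation of 2.31 Å at the transition state and a C4-C5 distance of 1.35 Å at the saddle point. The finished ring has C4-C1 at 1.51 Å at the path's product end and a C4-C5 distance of 1.48 Å at the end of the path.

Now we turn to the energies: the scale is gas-phase free energy (1 atm, 298 K, low modes after Grimme), from the minimum at the start of the path. Behind both energies and geometries stands the neural network potential OrbMol v2. How high is the step? We find a 6.9 kcal/mol barrier. And where does the step finish? The computation finds a -34.2 kcal/mol reaction energy, between the two end minima. The path was followed from one starting conformer. The potential approximates ωB97M-V in def2-TZVPD.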